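The acetamido member: `CC(=O)N[CH2:3][CH2:5][Se@@:2](C)=[O:8]>>CC(=O)N[CH:3]=[CH2:5].C[Se:2][OH:8]`. The 3-furyl member: `C[Se@@:2](=[O:8])[CH2:5][CH2:3]c1ccoc1>>C[Se:2][OH:8].c1cc([CH:3]=[CH2:5])co1`.

Taken from left to right as drawn, each of the two reactions is a selenoxide syn elimination.

Same in both members: the left-hand side is one molecule, a selenoxide, with Se2 bonded to a methyl group, to O8 and to the methylene carbon C5. C5 is bonded to C3, and C3 carries H3. The right-hand side is two molecules: an alkene with C3 and C5 as its double-bond carbons, and a small selenium compound in which Se2 holds the methyl group and O8, with the former H3 bonded to O8. New on the right: H3-O8 forms, C3-C5 rises to a double bond, and Se2-O8 drops to a single bond. Gone from the left: H3-C3 breaks and C5-Se2 breaks. The one group changed is the group on C3. In the acetamido member it is the acetamido group, attached through its nitrogen. In the 3-furyl member it is the 3-furyl group, a five-membered ring with one oxygen, attached through a ring carbon. On the left-hand side that group is bonded directly to C3, an atom whose bonds change. On the right-hand side it is still on C3, now an alkene carbon, and C5 is the unsubstituted methylene end.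

Either member's reaction energy is a difference between the separate, relaxed molecules of the two sides: right-hand side less left-hand side; only the kind of energy changes; level and medium stay B3LYP-D3(BJ)/def2-SVP and the gas phase; structures are not part of the comparison: reactants and products are those of B3LYP-D3(BJ)/def2-SVP, and so are the harmonic frequencies; lower means further towards the negative; at 1.0 kcal/mol or less apart, two reaction energies are too close to call; each free energy is that of ideal gases at 1 atm and 298.15 K; both reactions split one molecule into two; the entropy gained with the new free motion enters only the free energy, with a minus sign.

The acetamido member's reaction energy in electronic energy amounts to 0.1 kcal/mol, the 3-furyl member's to 0.8 kcal/mol; with a difference of 0.7 kcal/mol no lower member is named.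

Taken in free energy, the reaction energy is -15.9 kcal/mol in the acetamido member's case and -13.9 kcal/mol in the 3-furyl member's; the difference comes to 2.0 kcal/mol, and the lower value belongs to the acetamido member.

The difference, the 3-furyl member's reaction energy less the acetamido member's, is what a formal exchange would cost or give: the 3-furyl member's reaction forwards together with the acetamido member's backwards.

On going from electronic energy to free energy the reaction energy of the acetamido member shifts by -16.0 kcal/mol, the one of the 3-furyl member by -14.7 kcal/mol; the difference reads +0.7 kcal/mol in electronic energy and +2.0 kcal/mol in free energy and so changes by 1.3 kcal/mol.

For this class the count runs over 67 pairs, which draw on 71 reactions: by size, reaction energies shift by 15.4 kcal/mol in the median and differences change by 0.7 kcal/mol; eight in ten differences change by no more than 1.5 kcal/mol; 49 pairs can be ranked in electronic energy, and in free energy the ranking is unchanged in 42, reversed in 1 and lost, as too close, in 6; the pairs counted for the class include this pair.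

Looking ahead to the next pair of this class, no correction is applied: the difference in electronic energy is taken over in free energy, and eight times out of ten that misses by 1.5 kcal/mol or less; the lower member stays the lower in 42 of 49 pairs that can be ranked; for a single reaction energy the median shift is 15.4 kcal/mol: at least twice a difference's 0.7 kcal/mol; agreement between the two settings is counted; the accuracy of the harmonic treatment is a separate matter.

In this pair the difference changes by 1.3 kcal/mol, within the rule's 1.5 kcal/mol; and a ranking is possible in free energy (the acetamido member lower) but not in electronic energy.

How often such an estimate holds was counted on some computed cases of the class; for further cases it may hold less often.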